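How much does it cost to join two small molecules into one ring, as drawn here: `O=C[C:9](C=O)=[S+:8][O-:2].CC(=O)[C:5]#[CH:6]>>CC(=O)[C:5]1=[CH:6][C:9](C=O)(C=O)[S:8][O:2]1`?

As drawn, from left to right, this step is a 1,3-dipolar cycloaddition of a sulfine (a thiocarbonyl oxide) to an alkyne.

Partner A is `O=C[C:9](C=O)=[S+:8][O-:2]`, which bears O2, S8 and C9, and partner B is `[CH:6]#[C:5]C(C)=O`, which bears C5 and C6.

What sits on the reacting atoms? In partner A, C9 carries two formyl groups and a double bond to S8, which holds a formal positive charge, while O2 holds the formal negative charge. In partner B, C5 carries an acetyl group, C6 carries a hydrogen, and a triple bond joins the two carbons.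

What has to change? Two bonds form, C9-C6 and O2-C5, and the product ring holds five atoms: C5, C6, C9, S8 and O2. C9-S8 drops to a single bond and C6-C5 drops to a double bond.

Which partner hands electrons to the other as these atoms meet? The frontier orbitals can pair in two ways. The gap from the HOMO of partner B to the LUMO of partner A at B3LYP-D3(BJ)/def2-SVP, 3.2 eV, is smaller than the gap from the HOMO of partner A to the LUMO of partner B at B3LYP-D3(BJ)/def2-SVP, 5.7 eV. The bond orders are of Wiberg's kind, in the IAO basis and the charges are IAO charges, at B3LYP-D3(BJ)/def2-SVP. In those terms, partner B has given up 0.08 e of charge at the transition state, and partner A has taken up 0.08 e of charge at the transition state.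

How close have the reacting atoms come at the saddle point? The optimised structure has C9-C6 at 2.10 Å and O2-C5 at 2.21 Å at the transition state. The ring closes with C9-C6 at 1.51 Å at the product end of the path and O2-C5 at 1.35 Å.

How far has each new bond come? C9-C6 stands at 38% of its change in bond order at the transition state, and O2-C5 stands at 25% of its change in bond order. The bond order of C9-C6 at the transition state, 0.38, is larger than that of O2-C5, 0.27.

What of the bonds inside the partners? The saddle point has C9-S8 with a bond order of 1.21 at the transition state, C6-C5 with a bond order of 2.39 and S8-O2 with a bond order of 1.23.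

Where does this point lie between reactants and product? The transition state is early, and along the path the bonds change in one stage.

How high is the climb to it? The setting, unless another is named: free energy (harmonic, 1 M), ωB97X-D/def2-TZVP//B3LYP-D3(BJ)/def2-SVP, the gas phase, with a barrier measured from the separated molecules. Here the calculation gives a 34.7 kcal/mol barrier above the separated molecules, in free energy (harmonic, 1 M) at ωB97X-D/def2-TZVP//B3LYP-D3(BJ)/def2-SVP in the gas phase.

How much does the figure move with the method? One set of structures, the saddle point and the minima on both sides as optimised at B3LYP-D3(BJ)/def2-SVP, gives a barrier in free energy (harmonic, 1 M) above the separated molecules in the gas phase of 23.0 kcal/mol at B3LYP-D3(BJ)/def2-SVP, 30.4 kcal/mol at B3LYP/6-31G(d), 28.9 kcal/mol at B3LYP-D3(BJ)/def2-TZVP, 29.8 kcal/mol at ωB97X-D/6-311+G(d,p) and 34.7 kcal/mol at ωB97X-D/def2-TZVP.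

Where does the step end? The ring closure has a reaction energy that comes to -36.0 kcal/mol between the separate, relaxed molecules of the two sides, in free energy (harmonic, 1 M) at ωB97X-D/def2-TZVP//B3LYP-D3(BJ)/def2-SVP in the gas phase.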